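`O=C(C(F)(F)F)[C:5]1=[CH:10][CH2:3][CH2:12][CH:8]=[CH:11]1.O=C1OC(=O)[CH:2]=[CH:1]1`

Which bonds have to be made and which broken among H12, H3, C1, C2, C3 and C12? You can read them from the reaction as drawn: `O=C(C(F)(F)F)[C:5]1=[CH:10][CH2:3][CH2:12][CH:8]=[CH:11]1.O=C1OC(=O)[CH:2]=[CH:1]1>>O=C(C(F)(F)F)[c:5]1[cH:10][cH:3][cH:12][cH:8][cH:11]1.O=C1OC(=O)[CH2:2][CH2:1]1`. The step drawn here, read from left to right, is a transfer of two hydrogens from a dihydroarene to an alkene, drawn as one step.

Take the dihydroarene. You have a six-membered carbon ring with the double bonds C5-C10 and C8-C11, and C3 and C12 are two neighbouring methylene carbons. C5 carries a ketone carbonyl group, and the other side of that carbonyl bears a trifluoromethyl group. What sits at the hydrogens that move? H3 is one of the two hydrogens on C3, and H12 is one of the two on C12. By way of C10, C3 stands two bonds from C5; by way of C8 and C11, C12 stands three bonds from it. The other molecule is maleic anhydride, a five-membered ring of four carbons and one oxygen. Its double bond C1-C2 lies between the two ring carbonyl carbons, and C1 and C2 each carry one hydrogen.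

Now the changes. H3-C3 and C12-H12 break, and H3-C1 and H12-C2 form, so H3 ends on C1 and the former H12 on C2. C1-C2 drops to a single bond. In the six-membered ring, C3-C12, C3-C10, C12-C8 and C5-C11 gain double-bond character, while C5-C10 and C8-C11, double as drawn on the left, become bonds of a benzene ring. What is new on the right? That benzene ring, with the trifluoroacetyl group on C5 and one hydrogen on each of C3 and C12, and a saturated anhydride ring with two hydrogens on each of C1 and C2.

Barriers from the separated molecules, in electronic energy, in the gas phase, on geometries optimised at B3LYP-D3(BJ)/def2-SVP. Between M06-2X/def2-TZVP and ωB97M-V/def2-TZVP this step's barrier moves by +0.8 kcal/mol: from 29.3 kcal/mol to 30.1 kcal/mol. That move has a median of +1.3 kcal/mol in its class (33 steps computed alike) and runs from +0.9 kcal/mol to +1.7 kcal/mol in eight of ten: this step lies under the lower end of that span. For a next step of this class computed alike: add the class's median to the barrier at M06-2X/def2-TZVP and allow for 0.4 kcal/mol: in eight of ten or more of these steps the sum lay that near the barrier at ωB97M-V/def2-TZVP. For this step the sum did not come within the allowance: 30.6 kcal/mol, 0.5 kcal/mol from its barrier at ωB97M-V/def2-TZVP; without the median added the miss is 0.8 kcal/mol; this step is itself among the 33 steps counted.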